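As drawn in `CO/[CH:2]=[CH:9]/[CH:6]=[O:4].c1ccc(S[CH:7]=[CH2:8])cc1>>CO[C@@H:2]1[CH:9]=[CH:6][O:4][C@@H:7](Sc2ccccc2)[CH2:8]1`, a methoxy group sits on C2 at one end of the conjugated chain, with the carbonyl oxygen O4 at the other end, and a phenylthio group sits on C7 of the alkene, whose other carbon, C8, is a bare methylene end. As drawn, from left to right, this step is a hetero-Diels-Alder reaction of a heterodiene with an alkene. C2-C8 forms and O4-C7 forms, and a six-membered ring closes. C9-C6 rises to a double bond. C2-C9 drops to a single bond, C6-O4 drops to a single bond and C8-C7 drops to a single bond. In the product, C7 carries both the ring oxygen O4 and the sulfur, and C2 still carries the methoxy group. The transition state is exo, the reference group being the phenylthio group, and its reacting atoms form a ring of six atoms.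

The forecaster reasoned that the enal would be electron-poor through its carbonyl and that the vinyl sulfide would be electron-rich through its sulfur. It expected the methoxy group to raise the barrier slightly, and it expected the sulfur to compensate by narrowing the frontier orbital gap. For the reaction energy, the forecaster reasoned that two pi bonds would be traded for two sigma bonds, and that losing the carbonyl pi bond and the conjugation of the enal would make the step less exothermic than an all-carbon case.

How high, then, is this saddle point? What follows is electronic energy at ωB97M-V/def2-TZVP on geometries from B3LYP-D3(BJ)/def2-SVP in the gas phase, with each barrier counted from the separated molecules, wherever nothing else is named. The calculation finds a barrier of 24.5 kcal/mol above the separated molecules, in electronic energy at ωB97M-V/def2-TZVP//B3LYP-D3(BJ)/def2-SVP in the gas phase. On that height, the blind forecast of 23.0 kcal/mol for the barrier in electronic energy above the separated molecules at ωB97M-V/def2-TZVP//B3LYP-D3(BJ)/def2-SVP in the gas phase was 1.5 kcal/mol too low, which counts as a hit.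

The same saddle point can be quoted in other kinds of energy. With the zero-point term included, the figure is a barrier of 26.1 kcal/mol above the separated molecules, in electronic energy with zero-point energy at ωB97M-V/def2-TZVP//B3LYP-D3(BJ)/def2-SVP in the gas phase. The enthalpy of activation is the heat content of the transition state minus that of the separated molecules, which puts the zero-point and thermal terms on top of the electronic energy. Passing to this quantity yields a barrier of 25.3 kcal/mol above the separated molecules, in enthalpy at ωB97M-V/def2-TZVP//B3LYP-D3(BJ)/def2-SVP in the gas phase. Going from electronic energy to enthalpy at B3LYP-D3(BJ)/def2-SVP in the gas phase moves the barrier, counted from the separated molecules, by 0.8 kcal/mol: the two values count as about the same. The free energy comes next, as a barrier of 39.7 kcal/mol above the separated molecules, in free energy (harmonic, 1 atm) at ωB97M-V/def2-TZVP//B3LYP-D3(BJ)/def2-SVP in the gas phase. Going from electronic energy to free energy (harmonic, 1 atm) at B3LYP-D3(BJ)/def2-SVP in the gas phase raises the barrier, counted from the separated molecules, by 15.2 kcal/mol. Treating the low modes after Grimme gives a barrier of 40.5 kcal/mol above the separated molecules, in free energy (low modes after Grimme, 1 atm) at ωB97M-V/def2-TZVP//B3LYP-D3(BJ)/def2-SVP in the gas phase. A change of standard state, with the harmonic treatment, gives a barrier of 37.9 kcal/mol above the separated molecules, in free energy (harmonic, 1 M) at ωB97M-V/def2-TZVP//B3LYP-D3(BJ)/def2-SVP in the gas phase. Both choices at once give a barrier of 38.6 kcal/mol above the separated molecules, in free energy (low modes after Grimme, 1 M) at ωB97M-V/def2-TZVP//B3LYP-D3(BJ)/def2-SVP in the gas phase.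

Now to where the step leads. The path ends with a reaction energy that comes to -18.4 kcal/mol between the minima at the two ends of the path, in electronic energy at ωB97M-V/def2-TZVP//B3LYP-D3(BJ)/def2-SVP in the gas phase. The geometry method gives a reaction energy that comes to -14.8 kcal/mol between the minima at the two ends of the path, in electronic energy at B3LYP-D3(BJ)/def2-SVP in the gas phase. The separated sides give a reaction energy that comes to -23.3 kcal/mol between the separate, relaxed molecules of the two sides, in electronic energy at ωB97M-V/def2-TZVP//B3LYP-D3(BJ)/def2-SVP in the gas phase. The blind forecast of -21.0 kcal/mol for the reaction energy in electronic energy between the separate, relaxed molecules of the two sides at ωB97M-V/def2-TZVP//B3LYP-D3(BJ)/def2-SVP in the gas phase was 2.3 kcal/mol too high.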